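One group separates these two reactions. The chloro member runs as `Cl[C:2]([CH:5]=[C:6]=[O:3])=[O:1].C1COC([CH:10]=[O:8])O1>>Cl[C:2]1=[CH:5][C:6](=[O:3])[O:8][C@@H:10](C2OCCO2)[O:1]1`, and the methyl member runs as `C[C:2](=[O:1])[CH:5]=[C:6]=[O:3].C1COC([CH:10]=[O:8])O1>>C[C:2]1=[CH:5][C:6](=[O:3])[O:8][C@@H:10](C2OCCO2)[O:1]1`. The partner `O=CC1OCCO1` is the same in both. The one change is the chlorine atom on C2; in the methyl member a methyl group stands in its place.

Where does that group sit relative to the reacting atoms? C2 gains no new neighbour, yet it stands inside the reacting chain. O1-C2 drops to a single bond and C2-C5 rises to a double bond, both on the atom that bears the group. Two bonds form: O1-C10 on the neighbour of C2, and C6-O8 at the other end of the chain. C5-C6 and C10-O8 each drop to a single bond, and the ring closes through O1, C2, C5, C6, O8 and C10. Does the group touch the barrier? Does it touch the near new bond and the remote one alike? And where does each step end?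

How high is the barrier in each member? The energies need their convention: the level is ωB97M-V/def2-TZVP//B3LYP-D3(BJ)/def2-SVP in the gas phase and the energies are given in electronic energy, unless something else is named; a barrier is counted from the separated molecules. In the calculation, from the chloro member to the methyl member the barrier in electronic energy above the separated molecules at ωB97M-V/def2-TZVP//B3LYP-D3(BJ)/def2-SVP in the gas phase goes down by 1.5 kcal/mol, from 3.3 kcal/mol to 1.8 kcal/mol.

What do the two transition states look like? The bond orders are of Wiberg's kind, in the IAO basis, at B3LYP-D3(BJ)/def2-SVP. The transition state is early in both members.

O1 is the direct neighbour of C2, the atom that bears the group. The bond to ask about next is O1-C10. The share of its change in bond order that O1-C10 has made at the transition state of the chloro member, 18%, is larger than that at the transition state of the methyl member, 12%.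

C6 lies two bonds from C2, at the other end of the chain. How does C6-O8 stand in the two members? The share of its change in bond order that C6-O8 has made at the transition state of the methyl member, 19%, is smaller than that at the transition state of the chloro member, 37%.

With each bond looked at alone, how evenly do the two share the change within a member? The synchronicity at the transition state of the methyl member, 0.78, is larger than that at the transition state of the chloro member, 0.64.

Where does each step end, once the ring has closed? The reaction energy in electronic energy between the separate, relaxed molecules of the two sides at ωB97M-V/def2-TZVP//B3LYP-D3(BJ)/def2-SVP in the gas phase for the methyl member, -36.0 kcal/mol, is lower than that for the chloro member, -25.4 kcal/mol.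

Now the two forming bonds as a pair, averaged within each member. The mean share of their change in bond order that the two forming bonds have made at the transition state of the methyl member, 16%, is smaller than that at the transition state of the chloro member, 27%. Does that mean share go with the barrier in this pair?

In this pair the lower barrier in electronic energy above the separated molecules at ωB97M-V/def2-TZVP//B3LYP-D3(BJ)/def2-SVP in the gas phase goes with the smaller mean share of their change in bond order that the two forming bonds have made at the transition state.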